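`C[C:3]#[N+:5][CH2-:2].CC/[CH:4]=[CH:7]/[N+](=O)[O-]>>CC[C@@H:4]1[CH2:2][N:5]=[C:3](C)[C@H:7]1[N+](=O)[O-]`

`C[C:3]#[N+:5][CH2-:2].O=[N+]([O-])/[CH:7]=[CH:4]/C1CC1>>C[C:3]1=[N:5][CH2:2][C@@H:4](C2CC2)[C@@H:7]1[N+](=O)[O-]`

The pair shown is made of two reactions of a single class: from left to right as drawn, a 1,3-dipolar cycloaddition of a nitrile ylide to an alkene each time.

The single change between the two reactions is the group on C4: the ethyl member has an ethyl group there, the cyclopropyl member a cyclopropyl group. The left-hand side of each reaction holds two molecules. One is the same nitrile ylide in both members, with the methylene end C2 bonded to N5, and N5 triply bonded to C3, which bears a methyl group. The other is a nitroalkene, in which C4 and C7 share a double bond and C7 bears the nitro group. The right-hand side of each reaction is one molecule containing a five-membered ring. The ring runs through C2, N5, C3, C7 and C4. Two new bonds are present there, C3-C7 and C2-C4. No bond is lost outright: C7-C4 drops to a single bond, and the carbon-nitrogen triple bond of the ylide appears as a double bond in the ring. The changed group sits directly on C4, an atom whose bonds change, on both sides: on the left-hand side C4 is an alkene carbon, and on the right-hand side it is the ring carbon bonded to C2 and C7.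

The four numbers rest on the structures optimised at B3LYP-D3(BJ)/def2-SVP; the reaction energies compared are electronic ones, for the gas phase; lower means more negative or less positive, and a lower member is named only where the two differ by more than 1.0 kcal/mol; both reaction energies are defined alike: the difference between the separate, relaxed molecules of the two sides, with the left-hand side subtracted. The reaction energies at B3LYP-D3(BJ)/def2-SVP are -71.7 kcal/mol (the ethyl member) and -69.8 kcal/mol (the cyclopropyl member), so that the ethyl member lies 1.9 kcal/mol lower. At ωB97M-V/def2-TZVP the reaction energy of the ethyl member is -78.2 kcal/mol and that of the cyclopropyl member -76.8 kcal/mol, so that the ethyl member lies 1.4 kcal/mol lower. Run the cyclopropyl member's reaction forwards and the ethyl member's backwards, on paper: the energy of that exchange is the cyclopropyl member's reaction energy less the ethyl member's. From B3LYP-D3(BJ)/def2-SVP to ωB97M-V/def2-TZVP, -6.5 kcal/mol is the shift of the ethyl member's reaction energy and -7.0 kcal/mol that of the cyclopropyl member's: the difference goes from +1.9 kcal/mol to +1.4 kcal/mol, a change of 0.5 kcal/mol. The count for this class covers 149 pairs built from 176 reactions: the median sizes are 6.7 kcal/mol for the shift of a reaction energy and 0.5 kcal/mol for the change of a difference; in eight pairs out of ten the change stays at 1.1 kcal/mol or less; for the 115 pairs that can be ranked at B3LYP-D3(BJ)/def2-SVP, the ranking at ωB97M-V/def2-TZVP is the same in 108, reversed in none and too close to call in 7; that count includes this pair. Given a further pair from this class, the difference at B3LYP-D3(BJ)/def2-SVP serves as the estimate at ωB97M-V/def2-TZVP, to within 1.1 kcal/mol eight times out of ten; the lower member stays the lower in 108 of 115 pairs that can be ranked; one reaction energy alone shifts by 6.7 kcal/mol in the median, at least double the 0.5 kcal/mol of a difference; the 1.1 kcal/mol reflects how the differences scatter, not how accurate either level is. Carried over unchanged, this pair's difference would be off by 0.5 kcal/mol, within the 1.1 kcal/mol allowed; and the ethyl member keeps the lower reaction energy from B3LYP-D3(BJ)/def2-SVP to ωB97M-V/def2-TZVP.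

How often such an estimate holds was counted on some computed cases of the class; for further cases it may hold less often.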